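Which groups sit on the reacting atoms of `CC[C:9](C)=[N+:3]=[N-:6].C1CC1[C:2]#[CH:1]>>CC[C@@:9]1(C)[N:3]=[N:6][C:2](C2CC2)=[CH:1]1`? In the diazo compound, C9 carries a methyl group and an ethyl group and is double-bonded to N3. N3 bears the formal positive charge and is double-bonded to the terminal N6, which bears the formal negative charge. In the alkyne, C2 carries a cyclopropyl group, a ring of three carbons, and C1 at the end of the triple bond carries one hydrogen.

Which ends meet? The three atoms C9, N3 and N6 form a chain with its free ends at C9 and N6, and the triple bond C1-C2 offers two ends of its own. The labels settle the orientation: C9 joins C1, the carbon with the hydrogen, and N6 joins C2, the carbon with the cyclopropyl group.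

What stands at the end of the step? The product `CC[C@:9]1(C)[CH:1]=[C:2](C2CC2)[N:6]=[N:3]1` has a ring of five atoms, which runs C9, N3, N6, C2, C1 and back to C9. It is drawn with a double bond between N3 and N6 and another between C2 and C1, and it carries no formal charges. C9 now has four different substituents: the methyl group, the ethyl group, N3 and C1. The cyclopropyl ring passes through unchanged.

How does each reacting atom change its neighbours? C9 goes from three neighbours to four, C1 and C2 each go from two to three, and N6 goes from one to two. N3 keeps its two neighbours. Two bonds form in the same step, C9-C1 and N6-C2. At the saddle point the reacting atoms form a ring of five atoms.

How high is the barrier to this closure?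

Energies are electronic, at B3LYP-D3(BJ)/def2-SVP; the barrier is counted from the complex of the two partners; each number in a solvent rests on single points at the gas-phase geometries and is set against the gas phase; 0.5 kcal/mol or less counts as about the same. The calculation finds a barrier of 15.6 kcal/mol in the gas phase.

The conductor-like model raises the barrier by 0.2 kcal/mol in acetonitrile and raises it by 0.2 kcal/mol in toluene: both count as about the same as in the gas phase. SMD lowers the barrier by 0.4 kcal/mol in acetonitrile and lowers it by 0.3 kcal/mol in toluene: both count as about the same as in the gas phase. For acetonitrile SMD leaves the barrier 0.6 kcal/mol below the conductor-like model's, the larger of the two gaps between the models.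

The charges are IAO charges. The labelled atoms are the diazo carbon C9, its two nitrogens N3 and N6, and the alkyne carbons C1 and C2; at them C9-C1 and N6-C2 form, C9-N3 drops to a single bond and C1-C2 drops to a double bond. Signs aside, the labelled atoms bear 0.11 e less charge at the transition state than at the reactant end of the path. In every 100 steps computed alike whose labelled atoms bear over 0.10 e less charge, signs aside, at the transition state, acetonitrile in the conductor-like model lowers the barrier in 31, raises it in 33 and leaves it about the same in 36: this step belongs to the 36 with about the same barrier; in SMD acetonitrile leaves this step's barrier about the same.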